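`O=[S:5]1(=O)[CH2:1][CH:4]=[CH:9][C@@H:3]1C1CCC1>>O=[S:5]=O.C1CC(/[CH:3]=[CH:9]\[CH:4]=[CH2:1])C1`

`O=[S:5]1(=O)[CH2:1][CH:4]=[CH:9][C@@H:3]1c1cccc(F)c1>>O=[S:5]=O.Fc1cccc(/[CH:3]=[CH:9]\[CH:4]=[CH2:1])c1`

The two reactions drawn here belong to one class: read from left to right, each is a cheletropic loss of sulfur dioxide from a 3-sulfolene to a diene.

Both members start from one ring of five atoms, S5, C1, C4, C9 and C3, closed through the sulfur, which also carries two doubly bonded oxygens. C1 is a methylene carbon, C4 and C9 are joined by the ring's double bond, and C3 is a stereocentre bearing one hydrogen and the group that varies. In both members the two bonds to sulfur, C1-S5 and C3-S5, break, and no bond forms between atoms that were unbonded. Along the carbon chain, C1-C4 rises to a double bond, C9-C3 rises to a double bond and C4-C9 drops to a single bond. The one group that differs stands on C3, an atom that gives up its bond to S5. The cyclobutyl member has a saturated four-membered carbon ring joined there through one ring carbon. The 3-fluorophenyl member has a benzene ring joined there, with fluorine meta to the point of attachment. Each member yields two products: sulfur dioxide and an open-chain diene, with C1 as its terminal methylene carbon and the varied group on C3 at the other end, drawn cis to C4 across C9-C3.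

A gap is called only where it is larger than 1.0 kcal/mol; the numbers compared are electronic energies in the gas phase; both members' barriers are counted from the reactant at its lowest located minimum; each structure is the one optimised at B3LYP-D3(BJ)/def2-SVP, whatever the level of its energy. The barriers at B3LYP-D3(BJ)/def2-SVP are 22.9 kcal/mol for the cyclobutyl member and 19.2 kcal/mol for the 3-fluorophenyl member; the gap is 3.7 kcal/mol, and the lower barrier is the 3-fluorophenyl member's. The cyclobutyl member's barrier stands at 37.3 kcal/mol and the 3-fluorophenyl member's at 34.7 kcal/mol at ωB97M-V/def2-TZVP, a gap of 2.6 kcal/mol with the 3-fluorophenyl member as the lower. The barriers move by +14.4 kcal/mol for the cyclobutyl member and by +15.5 kcal/mol for the 3-fluorophenyl member between B3LYP-D3(BJ)/def2-SVP and ωB97M-V/def2-TZVP: the gap (the 3-fluorophenyl member's barrier less the cyclobutyl member's) goes from -3.7 kcal/mol to -2.6 kcal/mol and so moves by 1.1 kcal/mol. With 397 pairs of 293 reactions of this class counted, the same change of level moves a barrier by 13.9 kcal/mol in the median and a pair's gap by 0.6 kcal/mol, sizes without sign; eight of ten gaps move by 1.1 kcal/mol or less; where the gap is called at B3LYP-D3(BJ)/def2-SVP, in 225 pairs, the order holds at ωB97M-V/def2-TZVP in 188, turns in none and is too close to call in 37; this pair is one of those counted. With a further pair of the class in view, carry the gap over from B3LYP-D3(BJ)/def2-SVP to ωB97M-V/def2-TZVP unchanged and allow 1.1 kcal/mol, which covers eight cases of ten; a single barrier is another matter: its median move, 13.9 kcal/mol, is at least twice the gap's, 0.6 kcal/mol; what is counted is what the change of level does to a pair's gap, not the error of either level. This pair's gap moves by 1.1 kcal/mol, within the allowance of 1.1 kcal/mol; the order of the two holds, with the 3-fluorophenyl member the lower at B3LYP-D3(BJ)/def2-SVP as at ωB97M-V/def2-TZVP.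

How often such an estimate holds was counted on some computed cases of the class; for further cases it may hold less often.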